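What the drawings settle comes first. The vinyl member is `C=C[N:6]=[N+:7]=[N-:9].FC[C:1]#[CH:5]>>C=C[n:6]1[n:7][n:9][cH:5][c:1]1CF`, and the allyl member is `C=CC[N:6]=[N+:7]=[N-:9].FC[C:1]#[CH:5]>>C=CC[n:6]1[n:7][n:9][cH:5][c:1]1CF`. Both use the same partner, `[CH:5]#[C:1]CF`. In each reaction N6 bonds to C1 and N9 bonds to C5, and a ring of five atoms closes. The one change stands on N6, an atom that gains a bond. In the vinyl member a carbon of the double bond is attached directly to N6; in the allyl member a methylene group lies between N6 and the double bond. On the other side, the fluoromethyl group sits on C1, the atom that meets N6, and C5 carries a hydrogen.

The drawings stop there, and several things remain to be known. Does placing a methylene group between N6 and the double bond alter the barrier, and in which direction? Does the change at N6 reach N6-C1 alone, or N9-C5 as well? Where does each reaction end?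

Any energy needs its terms stated: the setting, unless another is named: electronic energy, ωB97M-V/def2-TZVP//B3LYP-D3(BJ)/def2-SVP, the gas phase, with a barrier measured from the separated molecules. On the barrier itself, the calculation finds that going from the vinyl member to the allyl member lowers the barrier in electronic energy above the separated molecules at ωB97M-V/def2-TZVP//B3LYP-D3(BJ)/def2-SVP in the gas phase by 1.8 kcal/mol, from 19.0 kcal/mol to 17.2 kcal/mol.

A barrier is one number, and it says nothing yet about the structure at the top of the path. To describe that structure a measure of bond change is needed: bond orders are Wiberg bond orders in the IAO basis, at B3LYP-D3(BJ)/def2-SVP. As for where on the path each saddle point stands, the transition state is early in both members.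

The changed group stands on N6. The bond to ask about now is N6-C1, and then N9-C5 at the other end of the azide. Has either bond responded to the exchange of groups? In the computed structures, the two members are about the same in the mean share of their change in bond order that the two forming bonds have made, the share of its change in bond order that N6-C1 has made, the share of its change in bond order that N9-C5 has made and the synchronicity, all at the transition state. Inside the allyl member, the two new bonds can also be set side by side: at the transition state of the allyl member, N9-C5 and N6-C1 are about equally far along.

The product keeps the group on N6, now a ring nitrogen. Where does each reaction finish, then? For the two products, the reaction energy in electronic energy between the separate, relaxed molecules of the two sides at ωB97M-V/def2-TZVP//B3LYP-D3(BJ)/def2-SVP in the gas phase for the allyl member, -77.3 kcal/mol, is lower than that for the vinyl member, -73.4 kcal/mol.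

One check remains for a sceptic: what do the two barriers look like at the level used for the geometries? There, the barrier in electronic energy above the separated molecules at B3LYP-D3(BJ)/def2-SVP in the gas phase for the allyl member, 11.1 kcal/mol, is lower than that for the vinyl member, 12.7 kcal/mol.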